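`C[n:5]1[n:1][n:4][c:7](-c2ccco2)[n:2]1`

Tetrazole notes, for later. The drawing first: a five-membered ring of four nitrogens and one carbon, with a methyl group on N5 and a furyl group on C7. N1 and N4 carry no substituent. The reaction as drawn is `C[n:5]1[n:1][n:4][c:7](-c2ccco2)[n:2]1>>C[N-:5][N+:2]#[C:7]c1ccco1.[N:1]#[N:4]`. Two bonds break, C7-N4 and N5-N1. N1 and N4 leave as dinitrogen, with N1-N4 drawn as a triple bond. The piece that stays keeps the methyl group on N5 and the furyl group on C7, with a formal negative charge on N5, a formal positive charge on N2, and C7-N2 drawn as a triple bond. The step drawn here, read from left to right, is a loss of dinitrogen from a 2,5-disubstituted tetrazole to a nitrile imine.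

What should this cost? The forecaster reasoned that the furyl group on C7 would donate into the cumulated system of the product. It expected this to stabilise the product and to a smaller degree the transition state. The methyl group on N5 should help the negative charge there only mildly. The forecaster judged that splitting the ring into two fragments and making a reactive dipole would be costly. It reasoned that the dinitrogen triple bond would be the only strong driving force and that this gain would come through only late. It expected the reaction to take up energy, since an electronic energy would hold none of the entropy gain.

Over to the calculation. The level is ωB97M-V/def2-TZVP//B3LYP-D3(BJ)/def2-SVP in the gas phase and the energies are given in electronic energy, unless something else is named; a barrier is counted from the reactant at its lowest located minimum. For the loss of dinitrogen the calculation finds a barrier of 51.3 kcal/mol in electronic energy above the reactant at its lowest located minimum at ωB97M-V/def2-TZVP//B3LYP-D3(BJ)/def2-SVP in the gas phase. On the height of this barrier, the blind forecast of 41.0 kcal/mol for the barrier in electronic energy above the reactant at its lowest located minimum at ωB97M-V/def2-TZVP//B3LYP-D3(BJ)/def2-SVP in the gas phase came out 10.3 kcal/mol too low.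

Next, the same structures at other levels. Keeping the structures of the saddle point and of the minima on both sides as B3LYP-D3(BJ)/def2-SVP gave them, the barrier in electronic energy above the reactant at its lowest located minimum in the gas phase is 43.7 kcal/mol at B3LYP-D3(BJ)/def2-SVP, 52.1 kcal/mol at M06-2X/6-31G(d), 49.9 kcal/mol at PBE0-D3(BJ)/def2-TZVP and 51.3 kcal/mol at ωB97M-V/def2-TZVP. As a shift, going from B3LYP-D3(BJ)/def2-SVP to M06-2X/6-31G(d)//B3LYP-D3(BJ)/def2-SVP, in electronic energy in the gas phase, raises the barrier, counted from the reactant at its lowest located minimum, by 8.4 kcal/mol. In the same way, going from B3LYP-D3(BJ)/def2-SVP to PBE0-D3(BJ)/def2-TZVP//B3LYP-D3(BJ)/def2-SVP, in electronic energy in the gas phase, raises the barrier, counted from the reactant at its lowest located minimum, by 6.2 kcal/mol.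

Solvent models come last. With the first acetonitrile model, going from the gas phase to a conductor-like polarizable continuum model of acetonitrile at B3LYP-D3(BJ)/def2-SVP, in electronic energy, raises the barrier, counted from the reactant at its lowest located minimum, by 3.4 kcal/mol. With the second, going from the gas phase to the SMD (solvation model based on density) continuum model of acetonitrile at B3LYP-D3(BJ)/def2-SVP, in electronic energy, raises the barrier, counted from the reactant at its lowest located minimum, by 4.5 kcal/mol. Turning to toluene, going from the gas phase to a conductor-like polarizable continuum model of toluene at B3LYP-D3(BJ)/def2-SVP, in electronic energy, raises the barrier, counted from the reactant at its lowest located minimum, by 2.0 kcal/mol. The other toluene model adds one more entry: going from the gas phase to the SMD (solvation model based on density) continuum model of toluene at B3LYP-D3(BJ)/def2-SVP, in electronic energy, raises the barrier, counted from the reactant at its lowest located minimum, by 2.7 kcal/mol.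

Now where the step leads. The step has a reaction energy in electronic energy between the minima at the two ends of the path at B3LYP-D3(BJ)/def2-SVP in the gas phase that comes to 21.6 kcal/mol. It also shows a reaction energy in electronic energy between the minima at the two ends of the path at ωB97M-V/def2-TZVP//B3LYP-D3(BJ)/def2-SVP in the gas phase that comes to 23.7 kcal/mol. The step ends with a reaction energy in electronic energy between the separate, relaxed molecules of the two sides at ωB97M-V/def2-TZVP//B3LYP-D3(BJ)/def2-SVP in the gas phase that comes to 25.1 kcal/mol. The blind forecast of 18.0 kcal/mol for the reaction energy in electronic energy between the separate, relaxed molecules of the two sides at ωB97M-V/def2-TZVP//B3LYP-D3(BJ)/def2-SVP in the gas phase came out 7.1 kcal/mol too low.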